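Student: What happens to the atoms when these two molecules react, and how high is the barrier on the way?

Tutor: Let us begin at the reactant end of the path and read the two molecules as they are drawn, with labels on the atoms that react: `[CH:6]#[N+:1][NH-:7].CCC/[CH:5]=[CH:3]/C>>CCC[C@H:5]1[NH:7][N:1]=[CH:6][C@@H:3]1C`. The step drawn here, read from left to right, is a 1,3-dipolar cycloaddition of a nitrile imine to an alkene.

Take the left partner, `[CH:6]#[N+:1][NH-:7]`, atom by atom. It is a chain of three heavy atoms. C6 carries one hydrogen and is joined to N1 by a triple bond. N1 stands in the middle with a positive formal charge, and it is joined by a single bond to N7, which carries one hydrogen and a negative formal charge. The right partner, `C/[CH:3]=[CH:5]/CCC`, is an alkene with a double bond between C3 and C5. C3 carries a methyl group, and C5 carries a propyl group.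

Now compare the two sides of the arrow. Two bonds form: C6-C3 joins one end of the chain to C3, and N7-C5 joins the other end to C5. C3-C5 drops to a single bond. C6-N1 is drawn as a triple bond on the left and as a double bond on the right. In the drawn product, `CCC[C@H:5]1[NH:7][N:1]=[CH:6][C@@H:3]1C`, the ring holds five atoms, C3, C5, N7, N1 and C6, and both formal charges are gone.

Two conventions come in here. Energies are given in electronic energy at B3LYP-D3(BJ)/def2-SVP in the gas phase and a barrier is counted from the complex of the two partners, unless something else is named. Bond orders are Wiberg bond orders in the IAO basis.

Keep your eye on the two pairs of atoms that the new bonds will join, C6 with C3 and N7 with C5. In the calculation, once 1% of the stretch of the path in which the bonds change lies behind, the electronic energy at B3LYP-D3(BJ)/def2-SVP in the gas phase has come to 7.7 kcal/mol above the complex of the two partners; C6-C3 measures 2.67 Å (bond order 0.06), N7-C5 measures 2.71 Å (0.05).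

Where does the transition state lie? The transition state comes at 30% of the stretch of the path in which the bonds change.

How high does the path stand at that saddle point? The calculation gives a 12.2 kcal/mol barrier at B3LYP-D3(BJ)/def2-SVP in the gas phase, in electronic energy, above the complex of the two partners. Beside it stands a 13.9 kcal/mol barrier at ωB97M-V/def2-TZVP//B3LYP-D3(BJ)/def2-SVP in the gas phase, in electronic energy, above the complex of the two partners.

How far have the bond changes come at that point? Judged by how far the bond changes have come at the transition state, 24% on average (under 40% early, over 60% late), the transition state is early; the per cent of the stretch says where it lies on the way, which is another measure. The path runs in one stage.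

Now return to the same two pairs, C6 with C3 and N7 with C5, the bonds that close the ring. Next, once 98% of the stretch of the path in which the bonds change lies behind, the electronic energy at B3LYP-D3(BJ)/def2-SVP in the gas phase has come to 42.0 kcal/mol below the complex of the two partners; C6-C3 measures 1.54 Å (bond order 0.98), N7-C5 measures 1.70 Å (0.88).

At 98% of that stretch the path is not yet at its end: the energy there lies 14.3 kcal/mol above the minimum at the product end of the path. For the step as drawn, the calculation finds a -56.3 kcal/mol reaction energy at B3LYP-D3(BJ)/def2-SVP in the gas phase, in electronic energy, between the minima at the two ends of the path.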